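`Fc1ccccc1[C@@H:8]1[CH:6]=[CH:2][O:1]1`

Look at the left-hand side first: an ortho-fluorophenyl group sits on C8, the ring carbon bonded to oxygen O1, in the step `Fc1ccccc1[C@@H:8]1[CH:6]=[CH:2][O:1]1>>Fc1ccccc1/[CH:8]=[CH:6]/[CH:2]=[O:1]`. As drawn, from left to right, this step is a four-electron ring opening of a 2H-oxete.

The starting material is a small ring of four atoms, one oxygen and three carbons, with a carbon-carbon double bond inside the ring. C8 carries the aryl group and one hydrogen, and its other two bonds run to O1 and C6, which gives a stereocentre as drawn. C6 and C2 each carry one hydrogen and share the ring double bond. O1 is bonded to C2, a vinyl carbon, and to C8, a benzylic carbon.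

The product is an open chain, an unsaturated aldehyde with the aryl group at one end and the aldehyde at the other. C2 is now the aldehyde carbon and O1 its carbonyl oxygen. O1-C8 breaks, and no bond forms between atoms that were apart in the ring. C2-C6 drops to a single bond. C6-C8 rises to a double bond, and O1-C2 rises to a double bond. C8 is no stereocentre in the product, where the aryl group and the aldehyde carbon stand trans across C6-C8.

The energies are electronic, in the gas phase; a reaction energy is the difference between the reactant and the product, each at its lowest located minimum; the two levels differ in how the energy is computed, not in the structures: the geometries are those of B3LYP-D3(BJ)/def2-SVP. For this step the calculation gives a reaction energy of -33.8 kcal/mol at B3LYP-D3(BJ)/def2-SVP and of -28.3 kcal/mol at ωB97M-V/def2-TZVP: the reaction energy shifts by +5.5 kcal/mol. Among the 319 steps counted for this class, the shift has a median of +4.3 kcal/mol, eight of ten from +2.6 kcal/mol to +5.8 kcal/mol; this step, one of those counted, lies inside that span. On a further step of the class, the class's rule gives that step's reaction energy at ωB97M-V/def2-TZVP as the one at B3LYP-D3(BJ)/def2-SVP plus 4.3 kcal/mol, allowing 1.7 kcal/mol, as far as that span reaches from the median; that margin is on the change of level alone. This step by the rule: -33.8 kcal/mol plus 4.3 kcal/mol comes to -29.5 kcal/mol; the calculation at ωB97M-V/def2-TZVP has -28.3 kcal/mol, a gap of 1.2 kcal/mol, inside the margin.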